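On seeing `C1CC1/[CH:9]=[CH:4]/[CH:6]=[CH2:8].CCOC(=O)[C:1]#[CH:2]>>CCOC(=O)[C:1]1=[CH:2][C@H:9](C2CC2)[CH:4]=[CH:6][CH2:8]1`, the forecaster thought of a diene closing onto an alkyne to form a six-membered ring. The step drawn here, read from left to right, is a Diels-Alder reaction with an alkyne as the dienophile. Turning an acyl group about its bond to the alkyne carbon can give more than one saddle point, and only one of them is given here, so its barrier is not shown to be the lowest; in a check of twelve reactions of ester and ketone alkynes (b3lyp-d3bj with def2-svp, three starts each, one group turned) two or three were found, the next about as high as the lowest on ten. Names come next: partner A is `[CH2:8]=[CH:6]/[CH:4]=[CH:9]/C1CC1`, which bears C4, C6, C8 and C9, and partner B is `[CH:2]#[C:1]C(=O)OCC`, which bears C1 and C2.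

I read the drawing myself before going on. The cyclopropyl group sits on C9. The ester group sits on C1. C8 is a bare methylene end. C8-C1 forms and C9-C2 forms. C4-C9 drops to a single bond, C8-C6 drops to a single bond, and C6-C4 rises to a double bond. C1-C2 is triple on the left and double on the right. The new ring holds six carbons: C1, C2, C9, C4, C6 and C8. Cyclopropyl and ester end up one carbon apart.

Now the forecaster's line on the barrier. The forecaster reasoned that the cyclopropyl group would act as a weak donor. It reasoned that the ester group would make the alkyne electron-poor. The forecaster argued that a well matched pairing would join C9 to C1. The forecaster judged the drawn joining to be the less favoured one, so the barrier should sit above that of a well matched pairing. The forecaster thought an alkyne with one ester would be only a moderate reaction partner. It also expected a large entropic penalty for bringing two molecules into one rigid cyclic arrangement.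

Then its line on the lengths. The forecaster reasoned that the ester group would leave the larger empty lobe on C2, which should favour a shorter C9-C2. The forecaster argued that the cyclopropyl group would stabilise positive character at C9 and should favour a longer C9-C2. The forecaster judged that these effects would roughly cancel. It expected two close lengths, with C8-C1 marginally shorter than C9-C2. The forecaster concluded that both bonds would still be far from their single-bond lengths, and it expected an early transition state.

I commit to checking these one at a time. The saddle point carries a single imaginary frequency of 448i cm-1. I start at one end of the new ring, where the optimised structure has C8-C1 measuring 2.36 Å at the transition state. The forecast of 2.25 Å for C8-C1 was 0.11 Å too short, which counts as a hit. At the other end the calculation has C9-C2 measuring 2.19 Å. The forecast of 2.29 Å for C9-C2 was 0.10 Å too long, which counts as a hit. C9-C2 at the transition state, 2.19 Å, is shorter than C8-C1, 2.36 Å. The forecast that C8-C1 would be the shorter of the two does not hold. For scale, I set beside them C8-C1 measuring 1.51 Å at the product end of the path and C9-C2 measuring 1.50 Å.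

I need a yardstick next: by bond order is meant the Wiberg bond order in the IAO basis, by charge the IAO charge, at B3LYP-D3(BJ)/def2-SVP. The saddle point carries a C8-C1 bond order of 0.25 at the transition state and a C9-C2 bond order of 0.33. Along the old diene chain I read a C6-C4 bond order of 1.34, a C8-C6 bond order of 1.59 and a C4-C9 bond order of 1.48. C8-C1 stands at 24% of its change in bond order, and C9-C2 stands at 32% of its change in bond order. On average the two forming bonds stand at 28% of their change in bond order. On the look of the saddle point: the blind forecast that the transition state would be early holds: the saddle point is early.

Energies remain. I fix the ground for them: the setting, unless another is named: free energy (harmonic, 1 atm), ωB97M-V/def2-TZVP//B3LYP-D3(BJ)/def2-SVP, the gas phase, with a barrier measured from the separated molecules. Overall the step comes with a -49.5 kcal/mol reaction energy at ωB97M-V/def2-TZVP//B3LYP-D3(BJ)/def2-SVP in the gas phase, in free energy (harmonic, 1 atm), between the separate, relaxed molecules of the two sides. Now the cost of reaching the saddle point. The 15.9 kcal/mol of electronic energy to distort partner A, the 10.8 kcal/mol of electronic energy to distort partner B and the electronic interaction energy of -14.1 kcal/mol between them add up to the barrier of 12.6 kcal/mol in electronic energy above the separated molecules at B3LYP-D3(BJ)/def2-SVP in the gas phase. The electronic distortion energy of partner A at B3LYP-D3(BJ)/def2-SVP in the gas phase, 15.9 kcal/mol, is larger than that of partner B, 10.8 kcal/mol. One check on the medium comes next: the barrier, counted from the separated molecules, moves by 0.6 kcal/mol on the way from the gas phase into a conductor-like polarizable continuum model of acetonitrile, at B3LYP-D3(BJ)/def2-SVP, in electronic energy: the two values count as about the same. Last comes the climb itself. One set of structures, the saddle point and the minima on both sides as optimised at B3LYP-D3(BJ)/def2-SVP, gives a barrier in free energy (harmonic, 1 atm) above the separated molecules in the gas phase of 26.6 kcal/mol at B3LYP-D3(BJ)/def2-SVP, 34.8 kcal/mol at B3LYP/6-31G(d), 25.6 kcal/mol at B3LYP-D3(BJ)/6-31G(d), 24.8 kcal/mol at PBE0-D3(BJ)/def2-SVP and 31.9 kcal/mol at ωB97M-V/def2-TZVP. The blind forecast of 31.0 kcal/mol for the barrier in free energy (harmonic, 1 atm) above the separated molecules at ωB97M-V/def2-TZVP//B3LYP-D3(BJ)/def2-SVP in the gas phase was 0.9 kcal/mol too low, which counts as a hit.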